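`C[N-:2][N+:8]#[C:9]C(F)(F)F.CC(=O)N(C)[C:7](C)=[CH2:3]`

Five atoms form the ring in which the bonds change: N2, N8, C9, C7 and C3. I write the step down before anything else. Here is the reaction as drawn: `C[N-:2][N+:8]#[C:9]C(F)(F)F.CC(=O)N(C)[C:7](C)=[CH2:3]>>CC(=O)N(C)[C@:7]1(C)[C:9](C(F)(F)F)=[N:8][N:2](C)[CH2:3]1`. The step drawn here, read from left to right, is a 1,3-dipolar cycloaddition of a nitrile imine to an alkene.

Now I read the left side, one atom at a time. N2 carries a methyl group and a negative formal charge. N8 is bonded to N2 and has a positive formal charge. N8 is triply bonded to C9. C9 carries the trifluoromethyl group. That partner brings three of the five ring atoms. The other partner brings two. C3 is a methylene end, doubly bonded to C7. C7 carries a methyl group and the amide nitrogen. That nitrogen holds a methyl group and an acetyl group.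

Now the right side. C9 is bonded to C7, and N2 is bonded to C3. N8 stands between N2 and C9 in the new ring, and C9 and N8 are joined by a double bond. C7 has four different neighbours: the amide nitrogen, its methyl group, C9 and C3. I count what the drawing demands. Two bonds form, C9-C7 and N2-C3. C7-C3 drops to a single bond.

That settles the structures. I fix my terms next. Unless something else is named, an energy here is an electronic energy at B3LYP-D3(BJ)/def2-SVP in the gas phase and a barrier is counted from the complex of the two partners. The charges are IAO charges and the bond orders are of Wiberg's kind, in the IAO basis.

Now I ask about the path. Where does the transition state lie? The transition state comes at 39% of the stretch of the path in which the bonds change. I look at C9-C7 and N2-C3 there. The point at 39% of the stretch of the path in which the bonds change has an electronic energy at B3LYP-D3(BJ)/def2-SVP in the gas phase of 16.8 kcal/mol above the complex of the two partners, with 2.36 Å for C9-C7 (bond order 0.24), 2.32 Å for N2-C3 (0.25).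

Which of the two new bonds has come further at the transition state? At the transition state, N2-C3 and C9-C7 are about equally far along.

How high is that climb? In the calculation, the climb comes out as a barrier of 16.8 kcal/mol above the complex of the two partners, in electronic energy at B3LYP-D3(BJ)/def2-SVP in the gas phase. Beside it stands a barrier of 17.7 kcal/mol above the complex of the two partners, in electronic energy at ωB97M-V/def2-TZVP//B3LYP-D3(BJ)/def2-SVP in the gas phase.

Do the two new bonds change together or one after the other? Along the path N2-C3 and C9-C7 change together. I note the shape as well. The path has a single stage.

I follow the path on, with my eye on C9-C7 and N2-C3. The point at 75% of the stretch of the path in which the bonds change has an electronic energy at B3LYP-D3(BJ)/def2-SVP in the gas phase of 4.0 kcal/mol below the complex of the two partners, with 1.94 Å for C9-C7 (bond order 0.72), 1.86 Å for N2-C3 (0.76). The point at 75% of that stretch is not the path's end: its energy stands 51.4 kcal/mol above the minimum at the product end of the path. The calculation gives a reaction energy of -55.4 kcal/mol between the minima at the two ends of the path, in electronic energy at B3LYP-D3(BJ)/def2-SVP in the gas phase.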